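The case is the step `C/[N+:7]([CH2-:8])=[CH:6]/[C:3](C)=O.C=CC[CH:2]=[CH2:4]>>C=CC[C@H:2]1[CH2:8][N:7](C)[C@@H:6]([C:3](C)=O)[CH2:4]1`. On the left, N7 carries a methyl group and a formal positive charge, C8 is a methylene end with a formal negative charge, and C6 bears an acetyl group, joined through its carbonyl carbon C3. In the other partner, C4 is the methylene end of the double bond C4-C2, and C2 carries the allyl group, whose own double bond stays unchanged in the product as drawn. Two bonds must form, C6-C4 and C8-C2, and these close a five-membered ring of C2, C8, N7, C6 and C4 in the product. The drawn double bonds C4-C2 and C6-N7 each drop to a single bond. The step drawn here, read from left to right, is a 1,3-dipolar cycloaddition of an azomethine ylide to an alkene.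

The saddle point discussed here has the exo shape and is s-cis at the carbonyl group on C6. It and the minima on both sides were optimised at B3LYP-D3(BJ)/def2-SVP, and PBE0-D3(BJ)/def2-TZVP and ωB97X-D/def2-SVP enter as single points on those structures. Two questions are open. How far does the barrier differ from level to level, and what reaction energy does each level assign to the step?

In what follows, unless something else is named, barriers are counted from the separated molecules and given in electronic energy, in the gas phase, at B3LYP-D3(BJ)/def2-SVP. Taking the levels in turn, in electronic energy in the gas phase, the change from B3LYP-D3(BJ)/def2-SVP to PBE0-D3(BJ)/def2-TZVP//B3LYP-D3(BJ)/def2-SVP raises the barrier, counted from the separated molecules, by 1.8 kcal/mol. For the remaining level, in electronic energy in the gas phase, the change from B3LYP-D3(BJ)/def2-SVP to ωB97X-D/def2-SVP//B3LYP-D3(BJ)/def2-SVP raises the barrier, counted from the separated molecules, by 2.0 kcal/mol. As for the barrier itself, the barrier in electronic energy above the separated molecules in the gas phase, always with the saddle point and the minima on both sides as optimised at B3LYP-D3(BJ)/def2-SVP, comes to 1.2 kcal/mol at B3LYP-D3(BJ)/def2-SVP, 3.0 kcal/mol at PBE0-D3(BJ)/def2-TZVP and 3.2 kcal/mol at ωB97X-D/def2-SVP.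

Now the energy between the two sides of the equation. The calculation assigns the step a -51.2 kcal/mol reaction energy at B3LYP-D3(BJ)/def2-SVP in the gas phase, in electronic energy, between the separate, relaxed molecules of the two sides. Next comes a -55.5 kcal/mol reaction energy at PBE0-D3(BJ)/def2-TZVP//B3LYP-D3(BJ)/def2-SVP in the gas phase, in electronic energy, between the separate, relaxed molecules of the two sides. The remaining level gives a -61.8 kcal/mol reaction energy at ωB97X-D/def2-SVP//B3LYP-D3(BJ)/def2-SVP in the gas phase, in electronic energy, between the separate, relaxed molecules of the two sides.

What does the count look like when it starts from the complex of the two partners? The saddle point then stands at a barrier of 7.2 kcal/mol at B3LYP-D3(BJ)/def2-SVP in the gas phase, in electronic energy, above the complex of the two partners. Counted from the complex of the two partners the barrier in electronic energy at B3LYP-D3(BJ)/def2-SVP in the gas phase is 6.0 kcal/mol higher than counted from the separated molecules. Keep basis-set superposition in mind: with a double-zeta basis, partners that sit close use each other's basis functions, so the complex and the saddle point both come out a few kcal/mol too low relative to the separated molecules.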